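`C=[C:2]=[O:7].C=[C:5]1O[N:6]1C`

N6-C2 and C5-O7 have to be made and N6-C5 has to be broken in `C=[C:2]=[O:7].C=[C:5]1O[N:6]1C>>C=[C:2]1[O:7][C:5](=C)O[N:6]1C`: what barrier does this step have, and what margin goes with it on a further step of the same sort? A carbon-nitrogen bond forms, a carbon-oxygen bond forms, a carbon-nitrogen bond breaks and a carbon-oxygen double bond becomes a single bond: this pattern the step shares with the other members of its class, steps that start from two molecules, all from a public data set, all recomputed at one level. The sorting looks at the changing bonds and at which of them share an atom, at nothing beyond in the molecules; the members hold up to 10 non-hydrogen atoms.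

The ketene `C=[C:2]=[O:7]` is an open chain of three heavy atoms: a methylene carbon doubly bonded to C2, and C2 doubly bonded to O7. Its partner `C=[C:5]1O[N:6]1C` is a three-membered ring of C5, N6 and an unlabelled oxygen that is bonded to both. C5 carries an exocyclic methylene group, and N6 carries a methyl group. N6-C5 is a side of that ring, so its loss opens the three-membered ring. N6-C2 joins the ring nitrogen to the ketene carbon that bears O7. C5-O7 joins the ketene oxygen to the methylene-bearing ring carbon. C2-O7 drops to a single bond. At the saddle point the reacting atoms N6, C2, O7 and C5 form a ring of four atoms.

New in the product `C=[C:2]1[O:7][C:5](=C)O[N:6]1C` is a five-membered ring in which O7 bridges C2 and C5, and N6 is bonded to C2 and to the unlabelled oxygen. C2 and C5 each bear an exocyclic methylene group.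

One level throughout, B3LYP-D3(BJ)/def2-SVP, geometries and harmonic frequencies included; 298.15 K, ideal gases at 1 atm each; in this class two molecules meet at the saddle point; each barrier is taken from the separated molecules. To the electronic barrier are added the changes in zero-point energy and thermal enthalpy and the entropy term, which is minus the temperature times the change in entropy. +14.4 kcal/mol: that is the correction of this step, whose barrier is 30.5 kcal/mol in electronic energy and 44.9 kcal/mol in free energy. The entropy term alone comes to +13.2 kcal/mol: at the saddle point two molecules move as one unit, and free motion has turned into vibration. Over 120 counted steps of the class: a median correction of +14.0 kcal/mol, +11.8 kcal/mol to +15.4 kcal/mol for four in five; this step's correction lies inside that range. An estimate for a further step of the class: its electronic barrier and 14.0 kcal/mol on top, give or take 2.2 kcal/mol; at least four counted steps in five bear that out. On this step the rule predicts 44.5 kcal/mol, the calculation finds 44.9 kcal/mol, 0.4 kcal/mol away, inside the margin.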